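`c1ccc(C[n:2]2[n:7][n:6][c:1](-c3ccccc3)[n:5]2)cc1`

A benzyl group sits on N2 of the reactant `c1ccc(C[n:2]2[n:7][n:6][c:1](-c3ccccc3)[n:5]2)cc1`, and a phenyl group sits on C1. N5 lies between these two atoms in the ring and carries no substituent. The reaction as drawn is `c1ccc(C[n:2]2[n:7][n:6][c:1](-c3ccccc3)[n:5]2)cc1>>c1ccc(C[N-:2][N+:5]#[C:1]c2ccccc2)cc1.[N:7]#[N:6]`.

As drawn, from left to right, this step is a loss of dinitrogen from a 2,5-disubstituted tetrazole to a nitrile imine.

What makes up the ring? Read around from C1, it runs C1, N5, N2, N7, N6 and back to C1: five atoms, one carbon and four nitrogens. C1 is bonded directly to a carbon of the phenyl ring. N2 is bonded to the methylene carbon of the benzyl group. N5, N6 and N7 have ring atoms as their sole neighbours.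

Which bonds of the ring break? Two do: C1-N6, between the phenyl-bearing carbon and N6, and N2-N7, between the benzyl-bearing nitrogen and N7. No bond forms between atoms that stand apart in the reactant. Cutting the ring at these two places leaves two fragments: N6 with N7, and the chain of C1, N5 and N2.

What does each fragment become? N7 and N6 make up dinitrogen, `N#N`, drawn with a triple bond between them. The other fragment is the open chain `c1ccc(C[N-:2][N+:5]#[C:1]c2ccccc2)cc1`. Its new feature is the triple bond drawn for C1-N5. C1 keeps the phenyl group, N5 now bears a formal positive charge, and N2, still with its benzyl group, bears a formal negative charge.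

The geometries come from B3LYP-D3(BJ)/def2-SVP; the barriers, electronic energies in the gas phase, count from the reactant at its lowest located minimum. This step's barrier reads 42.9 kcal/mol at B3LYP-D3(BJ)/def2-SVP and 50.3 kcal/mol at ωB97M-V/def2-TZVP, a move by +7.4 kcal/mol. Of its class 171 steps are computed alike: for them that move has a median of +7.9 kcal/mol, and eight of ten lie between +7.0 kcal/mol and +9.0 kcal/mol: this step lies inside that span. The barrier at B3LYP-D3(BJ)/def2-SVP with the class's median added came within 1.1 kcal/mol of the barrier at ωB97M-V/def2-TZVP in eight of ten or more of these steps: allow for as much on a next step of the class. This step's own sum, 50.8 kcal/mol, misses its barrier at ωB97M-V/def2-TZVP by 0.5 kcal/mol: within the allowance; without the median added the miss is 7.4 kcal/mol; this step is one of the 171 steps counted.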